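In `C[C@H:6]1[NH:8][C:5](=O)[CH2:1]1>>C[CH:6]=[CH2:1].O=[C:5]=[NH:8]` the bonds that have to be broken are C1-C5 and C6-N8, and the bonds that have to be made into double bonds are C6-C1 and N8-C5. What is called its class here: steps of two public data sets, computed anew, whose bonds form, break and change in order between the same elements and in the same pattern as this one's. The reactant is a beta-lactam, a cyclic amide whose ring holds four atoms, and it carries one methyl substituent. Going round the ring, the atoms run C1, C5, N8, C6, and C6 is joined back to C1. C5 is the carbonyl carbon of the amide group: it carries the doubly bonded oxygen and is joined to N8 and to C1. N8 is the amide nitrogen; it bears one hydrogen and links C5 to C6. C6 is a stereocentre as drawn, with the methyl group, one hydrogen, N8 and C1 around it. C1 is a methylene carbon between C5 and C6. All four ring atoms are reacting atoms, while the carbonyl oxygen and the methyl group stand outside the ring. The two bonds that break share no atom, and each of the two bonds that gain order lies between them in the ring. One molecule therefore gives two. At the saddle point the reacting atoms form a ring of four atoms. The products are propene, with its new double bond C6-C1, and isocyanic acid, with its new double bond N8-C5. In propene C6 bears the methyl group and one hydrogen, and its stereocentre is gone, while C1 bears two hydrogens. In isocyanic acid C5 bears the oxygen and N8 bears its hydrogen. The geometries come from B3LYP-D3(BJ)/def2-SVP; the barriers, electronic energies in the gas phase, count from the minimum at the reactant end of the path. 52.2 kcal/mol at M06-2X/def2-TZVP, 52.1 kcal/mol at ωB97M-V/def2-TZVP: this step's barrier moves by -0.1 kcal/mol between the two. Of its class 85 steps are computed alike: for them that move has a median of +0.6 kcal/mol, and eight of ten lie between -0.3 kcal/mol and +1.7 kcal/mol: this step lies inside that span. The barrier at M06-2X/def2-TZVP with the class's median added came within 1.1 kcal/mol of the barrier at ωB97M-V/def2-TZVP in eight of ten or more of these steps: allow for as much on a next step of the class. This step's own sum, 52.8 kcal/mol, misses its barrier at ωB97M-V/def2-TZVP by 0.7 kcal/mol: within the allowance; with nothing added the two barriers lie 0.1 kcal/mol apart; this step is itself among the 85 steps counted.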